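Made and broken in `COc1cccc([C:5]2=[CH:2][CH2:8]O[CH2:4]2)c1>>COc1cccc(-[c:5]2[cH:2][cH:8]o[cH:4]2)c1.[H][H]`: H8-H4 is the new bond, and H8-C8 and C4-H4 break. As drawn, from left to right, this step is a loss of dihydrogen from a five-membered ring (a 1,4-elimination across the ring). The left side is one molecule, a dihydrofuran with a meta-methoxyphenyl group on C5. The right side is two molecules: the furan with the same group on C5, and dihydrogen. The two atoms of the new bond sit on separate carbons in the reactant, H8 on C8 and H4 on C4. Both of these are methylene carbons there, with the ring oxygen between them, and each bears one hydrogen in the furan. The reactant's ring double bond joins C5 to C2, and C2 bears one hydrogen. On the product side C2-C5 drops to a single bond. C8-C2 rises to a double bond, and C5-C4 rises to a double bond. Each carbon that gives up a hydrogen is thus a member of one of the two new double bonds. Every atom on both sides is neutral as drawn, with no formal charge anywhere. Both reaction energies are taken between the separate, relaxed molecules of the two sides, the reactant side's energy being taken off the product side's; the geometries, the harmonic frequencies and the energies all come from one level, B3LYP-D3(BJ)/def2-SVP in the gas phase; in this class one molecule becomes two. This step's reaction energy is 13.8 kcal/mol in electronic energy and 6.2 kcal/mol with zero-point energy: a correction of -7.6 kcal/mol. The correction is a change in zero-point energy, the energy that every vibration keeps even at absolute zero: where one molecule splits, some of its vibrations turn into translation and rotation of the two parts, which takes from the product side's zero-point energy. Class aside, over 8,144 computed steps in which one molecule becomes two, none larger than 24 non-hydrogen atoms, the median of the corrections is -3.8 kcal/mol and four in five fall between -5.0 kcal/mol and -2.4 kcal/mol; for a step whose class is not counted, that gives: electronic reaction energy less 3.8 kcal/mol, margin 1.4 kcal/mol. The 210 steps counted for this class have their median correction at -7.7 kcal/mol, and four in five of the corrections lie between -8.9 kcal/mol and -7.6 kcal/mol; this step's own correction lies at the upper end of that range. Knowing the class sharpens the estimate: take 7.7 kcal/mol off the electronic reaction energy of a further step to reach the one with zero-point energy, margin 1.2 kcal/mol, as far as that range reaches from the median; what the margin covers is the correction's spread, not the error of a reaction energy. Here the rule by the count of molecules yields 10.0 kcal/mol and the calculation 6.2 kcal/mol: a gap of 3.8 kcal/mol, outside that rule's margin of 1.4 kcal/mol. By the class's median, 13.8 kcal/mol less 7.7 kcal/mol, the estimate for this step is 6.1 kcal/mol: a gap of 0.1 kcal/mol to the computed 6.2 kcal/mol, inside the class's margin of 1.2 kcal/mol; on this step the class's rule is the closer of the two.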